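How does the step `O=[N+]([O-])[C@@H]1[C@@H](C2CC2)[C@H:6]2[C:2](=O)[O:1][C@@H:4]1[CH:3]=[CH:7]2>>O=[C:2]=[O:1].O=[N+]([O-])[C@@H]1[C@@H](C2CC2)[CH:6]=[CH:7][CH:3]=[CH:4]1` run, and what does it cost?

The forecaster pictured the cage coming apart into carbon dioxide and a diene ring. As drawn, from left to right, this step is a retro-Diels-Alder loss of carbon dioxide from the bicyclic adduct of a 2-pyrone and an alkene.

The structures give the frame of the answer. C6 and C4 are the two bridgeheads of the reactant `O=[C:2]1[O:1][C@@H:4]2[CH:3]=[CH:7][C@H:6]1[C@H](C1CC1)[C@H]2[N+](=O)[O-]`, and three bridges of two atoms each join them. One bridge holds C2 and O1 of the lactone, with the carbonyl oxygen on C2. The second is the alkene of C7 and C3. The third holds the carbon with the cyclopropyl group and the carbon with the nitro group. Any two bridges make a six-membered ring with the bridgeheads. Two bonds break, C6-C2 and C4-O1. The products are `O=[C:2]=[O:1]`, which holds C2 and both its oxygens, and the diene `O=[N+]([O-])[C@H]1[CH:4]=[CH:3][CH:7]=[CH:6][C@@H]1C1CC1`, a ring of six carbons. C6-C7 and C3-C4 each rise to a double bond, C7-C3 drops to a single bond, and O1-C2 rises to a double bond. The nitro group and the cyclopropyl group stand on the two carbons that stay saturated.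

The forecaster judged the two breaking bonds to be unequal. It reasoned that the polar carbon-oxygen bond should run ahead, since the departing fragment would gain carboxylate-like stabilization as the bond stretched. It expected C6-C2 to break later because that bond should be stronger. C6 should also get only slight help from the neighbouring alkene. The forecaster concluded that C4-O1 would be clearly longer than C6-C2 at the transition state, and it assumed both lengths to lie in the range of pericyclic bond breaking in six-membered rings.

The forecaster assumed that the two substituents would act mainly through inductive pull and slight relief as the cage opened. The forecaster thought that the nitro group should ease the loss of carbon dioxide a little. The forecaster reasoned that the climb would get no special stabilisation from the forming ring, and it judged the height of the barrier on these lines. The forecaster concluded that the transition state would lie near the middle of the path, since the step should be strongly exergonic yet should need much bond stretching before the diene forms.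

Turning to the calculation, energies are given in free energy (low modes after Grimme, 1 M) at ωB97M-V/def2-TZVP//B3LYP-D3(BJ)/def2-SVP in the gas phase and a barrier is counted from the reactant at its lowest located minimum, unless something else is named. For the climb to the transition state the calculation gives a 36.7 kcal/mol barrier above the reactant at its lowest located minimum, in free energy (low modes after Grimme, 1 M) at ωB97M-V/def2-TZVP//B3LYP-D3(BJ)/def2-SVP in the gas phase. The blind forecast of 28.0 kcal/mol for the barrier in free energy (low modes after Grimme, 1 M) above the reactant at its lowest located minimum at ωB97M-V/def2-TZVP//B3LYP-D3(BJ)/def2-SVP in the gas phase proved 8.7 kcal/mol too low. Across the whole step stands a reaction energy that comes to -15.2 kcal/mol between the separate, relaxed molecules of the two sides, in free energy (low modes after Grimme, 1 M) at ωB97M-V/def2-TZVP//B3LYP-D3(BJ)/def2-SVP in the gas phase.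

What lengths do the two breaking bonds reach? The path opens with C6-C2 measuring 1.53 Å at the reactant end of the path and C4-O1 measuring 1.45 Å. Then comes C6-C2 measuring 1.77 Å at the transition state. The forecast of 2.12 Å for C6-C2 proved 0.35 Å too long. Next comes C4-O1 measuring 2.17 Å. The forecast of 2.30 Å for C4-O1 proved 0.13 Å too long, which counts as a hit.

Where on the path does the transition state stand? For an answer, the charges are IAO charges and the bond orders are of Wiberg's kind, in the IAO basis, at B3LYP-D3(BJ)/def2-SVP. The two breaking bonds appear as C6-C2 with a bond order of 0.60 at the transition state and C4-O1 with a bond order of 0.28. The ring of the diene carries C6-C7 with a bond order of 1.27, C3-C4 with a bond order of 1.45 and C7-C3 with a bond order of 1.44. The departing unit has O1-C2 with a bond order of 1.49. C6-C2 stands at 36% of its change in bond order, and C4-O1 stands at 70% of its change in bond order. On average the two breaking bonds stand at 53% of their change in bond order. The blind forecast that the transition state would be central holds: the transition state is central.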